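Look at the four bonds at stake in this step, `[H]/N=[C:6](/N)[CH2:4][C@@H:8](N)[O:7]C>>[H]/N=[C:6](/N)[C@@H:8](N)[CH2:4][O:7]C`: C8-C6 forms, C4-O7 forms, C4-C6 breaks and C8-O7 breaks. Read the reactant with me. C6 carries a doubly bonded nitrogen and an amino group, and it is attached to the methylene carbon C4. Bonded to C4 is C8, which bears an amino group and the methoxy oxygen O7. Now read the product. You find C6 on C8, you find O7 on C4, and C8 still carries its amino group. C4 and C8 are joined in both drawings, so C6 and O7 have swapped carbons. At the transition state the reacting atoms form a ring of four atoms: C6, C4, O7 and C8. Three things are open for you: the height of the climb, the place of the transition state and the sequence of the four bonds.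

A word on the numbers we will use. What follows is electronic energy at B3LYP-D3(BJ)/def2-SVP in the gas phase wherever nothing else is named, with each barrier counted from the minimum at the reactant end of the path. The bond orders are of Wiberg's kind, in the IAO basis.

Start the walk with your eye on C8-O7 and C4-C6, the two bonds that have to break. At 25% of the stretch of the path in which the bonds change the electronic energy at B3LYP-D3(BJ)/def2-SVP in the gas phase is 52.5 kcal/mol above the minimum at the reactant end of the path, with C8-C6 at 2.39 Å (bond order 0.02), C4-O7 at 2.38 Å (0.02), C4-C6 at 1.52 Å (0.94), C8-O7 at 2.11 Å (0.53).

Where does the transition state lie? The transition state lies at 59% of the stretch of the path in which the bonds change. How high does it stand? The calculation gives a barrier in electronic energy above the minimum at the reactant end of the path at B3LYP-D3(BJ)/def2-SVP in the gas phase that comes to 95.1 kcal/mol. Next to it stands a barrier in electronic energy above the minimum at the reactant end of the path at ωB97M-V/def2-TZVP//B3LYP-D3(BJ)/def2-SVP in the gas phase that comes to 99.4 kcal/mol.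

How do C8-C6 and C4-O7, the two new bonds, stand against each other at the transition state? At the transition state, C4-O7 and C8-C6 are about equally far along. And the two bonds that break? At the transition state, C8-O7 is further along than C4-C6. How far have the changes come overall at this point? Judged by how far the bond changes have come at the transition state, 49% on average (under 40% early, over 60% late), the transition state is central; the per cent of the stretch says where it lies on the way, which is another measure.

Do the bonds change together or one after the other? Along the path C8-O7 changes before C8-C6, and along the path C4-O7 lags behind C8-O7. As for the shape of the change, along the path the bonds change in one stage. Where on the stretch does each bond to O7 reach its midpoint? C8-O7 reaches half of its change at 32% of the stretch of the path in which the bonds change, and C4-O7 reaches half of its change at 68% of that stretch.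

Now move your eye to C8-C6 and C4-O7, the two bonds that have to form, and keep C4-C6 in view as well. At 76% of the stretch of the path in which the bonds change the electronic energy at B3LYP-D3(BJ)/def2-SVP in the gas phase is 77.1 kcal/mol above the minimum at the reactant end of the path, with C8-C6 at 2.06 Å (bond order 0.53), C4-O7 at 1.78 Å (0.65), C4-C6 at 2.17 Å (0.14), C8-O7 at 2.41 Å (0.04).

The point at 76% of that stretch is not the path's end: its energy stands 71.0 kcal/mol above the minimum at the product end of the path. For the whole step you have a reaction energy in electronic energy between the minima at the two ends of the path at B3LYP-D3(BJ)/def2-SVP in the gas phase that comes to 6.1 kcal/mol.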